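Let us begin with which groups sit on the reacting atoms in `CC/[CH:6]=[N+:9](/C)[O-:2].CO/[CH:7]=[CH:3]/C>>CC[C@H:6]1[N:9](C)[O:2][C@H:7](OC)[C@H:3]1C`. As drawn, from left to right, this step is a 1,3-dipolar cycloaddition of a nitrone to an alkene. C6 carries an ethyl group and one hydrogen, and a double bond joins it to N9. N9 carries a positive formal charge, a methyl group and O2, and O2 carries the negative formal charge. In the other partner a double bond joins C7 and C3. C7 bears a methoxy group and one hydrogen, and C3 bears a methyl group and one hydrogen.

Now let us do the bookkeeping on the board. C6-C3 forms and O2-C7 forms, so a ring closes with five atoms: C6, N9, O2, C7, C3. C6-N9 drops to a single bond, and C3-C7 drops to a single bond. In the drawn product C7 holds two oxygens, O2 and the methoxy oxygen, and C3 sits between C7 and C6. C6, C7 and C3 are stereocentres there, and the drawn product carries no formal charges. We follow the exo path, with the methyl group on C3 as the reference group.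

We should fix our terms ahead of any number. For everything that comes, the level is B3LYP-D3(BJ)/def2-SVP in the gas phase, the energies are given in electronic energy and a barrier is counted from the complex of the two partners, unless something else is named. Throughout, bond orders are Wiberg bond orders in the IAO basis. The path has a single stage.

On the board we mark two pairs of atoms, C6 with C3 and O2 with C7. Once 1% of the stretch of the path in which the bonds change lies behind, the electronic energy at B3LYP-D3(BJ)/def2-SVP in the gas phase has come to 7.9 kcal/mol above the complex of the two partners; C6-C3 measures 2.71 Å (bond order 0.05), O2-C7 measures 2.61 Å (0.05).

Where does the transition state lie? The transition state lies at 44% of the stretch of the path in which the bonds change. And how high does it stand? The climb to it comes out as a barrier that comes to 18.9 kcal/mol above the complex of the two partners, in electronic energy at B3LYP-D3(BJ)/def2-SVP in the gas phase. Beside that we set a barrier that comes to 22.7 kcal/mol above the complex of the two partners, in electronic energy at ωB97M-V/def2-TZVP//B3LYP-D3(BJ)/def2-SVP in the gas phase.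

How far have the forming bonds come at that point? The two forming bonds have made 37% of their change in bond order at the transition state, on average: by that measure (under 40% early, over 60% late) it is early; where it lies on the way, in per cent of the stretch, is another measure.

Now back to C6-C3 and O2-C7, on the descent from the transition state. Once 74% of the stretch of the path in which the bonds change lies behind, the electronic energy at B3LYP-D3(BJ)/def2-SVP in the gas phase has come to 4.7 kcal/mol above the complex of the two partners; C6-C3 measures 1.78 Å (bond order 0.82), O2-C7 measures 1.88 Å (0.63). From the point at 74% of that stretch the energy has 28.5 kcal/mol yet to fall to the minimum at the product end of the path. The calculation gives a reaction energy that comes to -23.8 kcal/mol between the minima at the two ends of the path, in electronic energy at B3LYP-D3(BJ)/def2-SVP in the gas phase.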